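Start with the groups on the reacting carbons, as they stand in the drawing: `O=C(C(F)(F)F)[C@:5]12O[C@H:8]([CH:4]=[CH:6]1)[C:9](C(F)(F)F)=[C:1]2C(F)(F)F>>O=C(C(F)(F)F)[c:5]1o[cH:8][c:9](C(F)(F)F)[c:1]1C(F)(F)F.[CH:6]#[CH:4]`. As drawn, from left to right, this step is a retro-Diels-Alder loss of an alkyne from a 7-oxanorbornadiene to a furan.

C5 carries a trifluoroacetyl group and has no hydrogen: its four partners are the carbonyl carbon of that group, the oxygen, C1 and C6. C8, at the other end of the oxygen bridge, has the oxygen, C9, C4 and one hydrogen. C1, next to C5, and C9, next to C8, each bear a trifluoromethyl group. C6, the other neighbour of C5, and C4, the other neighbour of C8, each carry one hydrogen. In the reactant, one oxygen links C5 and C8, and two carbon bridges join the same pair of atoms: C1 and C9, joined by a double bond, on one side, and C6 and C4, also joined by a double bond, on the other.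

Two molecules stand on the product side. One is the furan, whose ring runs through the oxygen, C5, C1, C9 and C8. The other is acetylene, made of C4 and C6 with their hydrogens. Two bonds break, C5-C6 and C8-C4, and each of them runs from a carbon on the oxygen to one end of the C4-C6 unit. No new bond joins two atoms that were apart in the reactant. In the ring, C5-C1 rises to a double bond, C9-C8 rises to a double bond, and C1-C9 drops to a single bond. C4-C6, drawn double in the reactant, is the triple bond of acetylene.

The comparison is of electronic energies in the gas phase; each reaction energy is taken between the separate, relaxed molecules of the two sides; both levels are run on one set of geometries, from B3LYP-D3(BJ)/def2-SVP. From M06-2X/def2-TZVP to ωB97M-V/def2-TZVP this step's reaction energy goes from 10.2 kcal/mol to 15.4 kcal/mol; the shift is +5.2 kcal/mol. Over 242 counted steps of this class, the shift has its median at +4.5 kcal/mol; +3.7 kcal/mol to +5.5 kcal/mol holds eight of ten; this step, one of those counted, lies inside that span. For a further step in this class, the class's rule gives that step's reaction energy at ωB97M-V/def2-TZVP as the one at M06-2X/def2-TZVP plus 4.5 kcal/mol; 1.0 kcal/mol is the margin (how far that span reaches from its median); what the margin covers is the shift's spread among the counted steps, not the error of either level. Worked on this step, 10.2 kcal/mol plus 4.5 kcal/mol makes 14.7 kcal/mol, against 15.4 kcal/mol at ωB97M-V/def2-TZVP, a gap of 0.7 kcal/mol, inside the margin.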